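Student: What happens to the bonds in this step, `C1CCN[C@H]2[C@@H]1CN(C2)c1c(cc2c(c1[C:3]#[CH:4])n(cc(c2=O)C(O)=O)C1CC1)F.c1(C[N:8]=[N+:6]=[N-:1])ccc(F)cc1>>C(O)(=O)c1cn(C2CC2)c2c(cc(c(N3C[C@@H]4CCCN[C@@H]4C3)c2-[c:3]2[n:1][n:6][n:8]([cH:4]2)Cc2ccc(cc2)F)F)c1=O`, and how high is its barrier?

Tutor: Let's read the labels. C4-N8 and C3-N1 are the two bonds that form, and as drawn no bond breaks. Next, look at what sits on the reacting atoms. In the substrate, C3 and C4 are joined by a triple bond. C4 carries a hydrogen, and C3 sits on a ring carbon. One neighbour of that ring carbon bears the fused two-ring amine, joined through its nitrogen, and the other is bonded to the ring nitrogen with the cyclopropyl group. In the fluorobenzyl azide, the nitrogen chain runs N8, N6, N1: N8 carries the methylene of the benzyl group, and N1 is the terminal atom. In the product, N6 stands between N8 and N1 in the new ring.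

The reaction is a cycloaddition of an azide to a terminal alkyne that gives the 1,4-triazole.

That leaves some open questions. Which of the new bonds is shorter at the saddle point? What bond orders do the bonds show there? Which partner gives up charge? And how high does the barrier lie? Both energies and geometries come from OrbMol v2, which is a neural network potential. The potential was fitted to ωB97M-V with def2-TZVPD. Geometries and energies both carry a correction from a small network taught on related steps at the potential's target DFT level.

Take the lengths. C4-N8 in the transition structure, 2.14 Å, is shorter than C3-N1, 2.18 Å.

GFN2-xTB provided charges and Wiberg bond orders. The two new bonds show a bond order of 0.25 for C4-N8 at the saddle point and a bond order of 0.24 for C3-N1. The same structure has a bond order of 2.53 for C4-C3, a bond order of 1.47 for N8-N6 and a bond order of 2.07 for N6-N1.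

Now the charge. The substrate has given up electron density at the saddle point, and the fluorobenzyl azide has taken up electron density at the saddle point.

That brings us to the energy. Gas-phase electronic energy is meant, counted from the separate molecules. The climb comes out as a barrier of 14.3 kcal/mol. For the whole step, the calculation shows a -81.6 kcal/mol reaction energy, between the isolated, relaxed molecules of the two sides. One starting conformer lies behind the barrier.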